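`C[Se@:2](=[O:4])[CH2:3][CH2:6]c1cccc(F)c1`

What sits at the reacting atoms? Se2 is a selenium atom with three drawn partners: a methyl group, the oxygen O4 through a double bond, and the methylene carbon C3. Se2 is drawn as a stereocentre. C3 bears two hydrogens and is joined to C6. C6 is another methylene carbon: it bears two hydrogens, one of them named H6, and a benzene ring. That six-membered ring carries a fluorine atom meta to the chain. The reactant is a single molecule, and the step as drawn is `C[Se@:2](=[O:4])[CH2:3][CH2:6]c1cccc(F)c1>>C[Se:2][OH:4].Fc1cccc([CH:6]=[CH2:3])c1`.

The step drawn here, read from left to right, is a selenoxide syn elimination.

Which bonds change? O4 takes up H6, which is attached to C6 in the reactant: H6-O4 forms and H6-C6 breaks. On the selenium side of the chain, C3-Se2 breaks and Se2-O4 drops to a single bond. Between the two chain carbons, C6-C3 rises to a double bond. That makes one bond formed, two broken, one raised in order and one lowered, all drawn in the same step.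

What is left untouched? The methyl group stays on Se2 and O4 stays attached to Se2. The fluorinated ring stays on C6, and none of its bonds is among those that change. The two hydrogens of C3 and the second hydrogen of C6 also keep their places.

What comes out? One molecule has become two. The first is `C[Se:2][OH:4]`: here O4 bears the former H6, a single bond joins O4 to Se2, and Se2 bears the methyl group and O4. The second is `[CH2:3]=[CH:6]c1cccc(F)c1`: its new feature is the terminal double bond, with C3 as a methylene end and C6 bearing the ring and one hydrogen.

Both barriers count from the reactant at its lowest located minimum, at B3LYP-D3(BJ)/def2-SVP in the gas phase, with geometries and harmonic frequencies of that level; in this class one molecule passes through the saddle point.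

The energy that vibrations keep at absolute zero, the zero-point energy, differs between starting point and saddle point: that difference is added.

In electronic energy 18.3 kcal/mol, with zero-point energy 14.5 kcal/mol: this reaction's correction comes to -3.8 kcal/mol.

69 reactions of the class are counted: their median correction is -3.6 kcal/mol, and four of five run from -3.9 kcal/mol to -3.3 kcal/mol.

Among these reactions a correction of -3.6 kcal/mol brought the electronic barrier to the one with zero-point energy, within a margin of 0.3 kcal/mol, in at least four cases in five.

For this reaction the median correction gives 14.7 kcal/mol, the computed barrier 14.5 kcal/mol: a gap of 0.2 kcal/mol, inside the margin.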